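`C[CH2:8][C@H:3](CC#N)[OH:1]`

We start at the board with C3. It carries the hydroxyl group O1-H1, the hydrogen H3 and a methylene that holds the cyano group. Next to it stands C8, a methylene carbon that bears a methyl group and the hydrogen H8.

Let us write the reaction down as drawn: `C[CH2:8][C@H:3](CC#N)[OH:1]>>C[CH2:8][C:3](CC#N)=[O:1].[H][H]`. Reading across, we see that two bonds form, H8-H1 and C8-H3. Three bonds break, C8-H8, C3-H3 and O1-H1, and C3-O1 rises to a double bond. C8 ends up with the former H3 in place of H8, and H8 leaves as dihydrogen with H1.

What would one expect from these structures alone? The forecaster reasoned that H1 would have to come toward H8 at the outset. It reasoned that the loss of H8 and H1 would leave C8 short of electrons, and that the shift of H3 from C3 to C8 would relieve this. The forecaster expected C8-H8 to break and H8-H1 to form ahead of that shift. C8-H3 would then form only past the transition state, in a second stage of the path. The forecaster judged that the transition state would be late, since the strongest bonds should be largely broken before the rearrangement could begin. The forecaster also reasoned that the barrier would come from breaking an oxygen-hydrogen bond and a carbon-hydrogen bond at once.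

Let us put the conventions on the board. Barriers are counted from the minimum at the reactant end of the path; unless something else is named they are given in electronic energy, in the gas phase, at B3LYP-D3(BJ)/def2-SVP. Also, by bond order is meant the Wiberg bond order in the IAO basis.

We keep our eyes on the hydrogens H8, H1 and H3. In the calculation, 2% into the stretch of the path in which the bonds change, the electronic energy at B3LYP-D3(BJ)/def2-SVP in the gas phase stands at 41.0 kcal/mol above the minimum at the reactant end of the path; H8-H1 is 1.44 Å long (bond order 0.07), C8-H3 is 2.01 Å long (0.00), C8-H8 is 1.45 Å long (0.84), C3-H3 is 1.11 Å long (0.89), O1-H1 is 1.02 Å long (0.80).

Where does the transition state lie? The transition state comes at 42% of the stretch of the path in which the bonds change. The climb to that point comes out as a 99.6 kcal/mol barrier in electronic energy above the minimum at the reactant end of the path at ωB97M-V/def2-TZVP//B3LYP-D3(BJ)/def2-SVP in the gas phase. On the path's own surface the calculation has a 93.3 kcal/mol barrier in electronic energy above the minimum at the reactant end of the path at B3LYP-D3(BJ)/def2-SVP in the gas phase. The blind forecast of 98.0 kcal/mol for the barrier in electronic energy above the minimum at the reactant end of the path at B3LYP-D3(BJ)/def2-SVP in the gas phase was 4.7 kcal/mol too high.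

How far have the bonds gone at that saddle point? The blind forecast that the transition state would be late does not hold: the several forming and breaking bonds have made 55% of their change in bond order at the transition state, on average: by that measure (under 40% early, over 60% late) it is central; where it lies on the way, in per cent of the stretch, is another measure.

Do the bonds change together or one after the other? Along the path O1-H1 changes before C3-H3. As for C8-H8 and C8-H3, the blind forecast that C8-H8 would change before C8-H3 along the path holds: along the path C8-H8 changes before C8-H3. What about H3, the hydrogen that travels between the two carbons? C3-H3 is half changed at 64% of the stretch of the path in which the bonds change, and C8-H3 is half changed at 67% of that stretch.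

Now the shape of the whole path. The blind forecast that the path would run in two stages does not hold: the path has a single stage.

We turn to C8-H3 and H8-H1 once more, on the far side of the saddle. Along the computed path, 98% into the stretch of the path in which the bonds change, the electronic energy at B3LYP-D3(BJ)/def2-SVP in the gas phase stands at 48.4 kcal/mol above the minimum at the reactant end of the path; H8-H1 is 0.76 Å long (bond order 0.97), C8-H3 is 1.16 Å long (0.80), C8-H8 is 2.49 Å long (0.00), C3-H3 is 1.63 Å long (0.09), O1-H1 is 2.03 Å long (0.02). At 98% of that stretch the path is not yet at its end: the energy there lies 29.1 kcal/mol above the minimum at the product end of the path. The step as a whole carries a 19.3 kcal/mol reaction energy in electronic energy between the minima at the two ends of the path at B3LYP-D3(BJ)/def2-SVP in the gas phase.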